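Start with the structures as drawn. The amino member is `C[C:3]1=[C:6](N)[NH:8][C:4](=O)C1`, the methyl member is `C[C:6]1=[C:3](C)C[C:4](=O)[NH:8]1`. Each is a ring of five atoms in which the nitrogen N8 links the carbonyl carbon C4 to C6, and C6 is drawn with a double bond to C3. C3 carries a methyl group in both. The one group that varies sits on C6, which is the direct neighbour of C3 and of N8. The step, written out for the amino member, is `C[C:3]1=[C:6](N)[NH:8][C:4](=O)C1>>[H]/[N:8]=[C:6](\N)[C:3]1(C)C[C:4]1=O`. A new bond C4-C3 forms and closes a ring of three carbons. N8-C4 breaks, C3-C6 drops to a single bond, and the nitrogen stays on C6 as an imine nitrogen. The four reacting atoms C3, C4, N8 and C6 make up a ring of four at the transition state.

The forecaster reasoned that C3 attacks C4 and that C6 would take on positive character on the way. It expected a group on C6 that pushes electrons to make C3 a better nucleophile and to steady that positive character. The forecaster judged the amino group, with its lone pair, to be the stronger pusher of the two. It also expected the amino product to be steadied, and thought that the transition state should come down with it. The forecaster thought that conjugation in the amino reactant would take back some of the advantage, but it expected that loss to be the smaller effect. The amino member should then have the lower barrier, by a moderate margin.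

A word on conventions before any energy: unless something else is named, an energy here is an electronic energy at ωB97M-V/def2-TZVP on geometries from B3LYP-D3(BJ)/def2-SVP in the gas phase, and a barrier is counted from the minimum at the reactant end of the path. On which member sits where: the blind forecast that the amino member would have the lower barrier holds: the barrier in electronic energy above the minimum at the reactant end of the path at ωB97M-V/def2-TZVP//B3LYP-D3(BJ)/def2-SVP in the gas phase for the amino member, 64.1 kcal/mol, is lower than that for the methyl member, 72.0 kcal/mol. The calculation gives the difference directly: the barrier in electronic energy above the minimum at the reactant end of the path at ωB97M-V/def2-TZVP//B3LYP-D3(BJ)/def2-SVP in the gas phase of the amino member lies 7.9 kcal/mol below that of the methyl member. On the size of the gap: the blind forecast of 5.0 kcal/mol for the gap by which the amino member would lie below the other, both barriers taken in electronic energy above the minimum at the reactant end of the path at ωB97M-V/def2-TZVP//B3LYP-D3(BJ)/def2-SVP in the gas phase, came out 2.9 kcal/mol too small.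

Now the transition states. For what follows, the bond orders are of Wiberg's kind, in the IAO basis and the charges are IAO charges, at B3LYP-D3(BJ)/def2-SVP. The group stands on C6, next to C3. The bond to ask about next is C4-C3, and the calculation finds that the share of its change in bond order that C4-C3 has made at the transition state of the amino member, 56%, is larger than that at the transition state of the methyl member, 49%. For the bond to nitrogen, the share of its change in bond order that N8-C4 has made at the transition state of the amino member, 74%, is smaller than that at the transition state of the methyl member, 80%. Within the methyl member, N8-C4 is further along than C4-C3 at the transition state of the methyl member. At the attacking carbon, the charge on C3 at the transition state of the methyl member, -0.12 e, and that at the transition state of the amino member, -0.14 e, are about the same. As for the place along the path, the transition state is late in both members. At the end of the step, the reaction energy in electronic energy between the minima at the two ends of the path at ωB97M-V/def2-TZVP//B3LYP-D3(BJ)/def2-SVP in the gas phase for the methyl member, 49.7 kcal/mol, is higher than that for the amino member, 41.9 kcal/mol.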